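Believe only what the drawing shows, and start there: `[CH:9]#[N+:6][S-:1].C[C:3](C)=[CH:7]C1CC1>>C[C:3]1(C)[CH:9]=[N:6][S:1][C@H:7]1C1CC1`. Two molecules stand on the left. In one, C9 carries a single hydrogen and its only other neighbour is N6; N6 carries the formal positive charge, and its other neighbour, S1, carries the formal negative charge. In the other, C3 carries two methyl groups, and its partner in the double bond, C7, carries one hydrogen and a cyclopropyl group.

Now compare the two sides atom by atom. C9-C3 forms. S1-C7 forms. C3-C7 drops to a single bond. C9-N6 is drawn triple on the left and double on the right. On the right, the two methyl groups still sit on C3, the cyclopropyl group still sits on C7, and the hydrogen still sits on C9. The new ring drawn on the right has five members.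

The step drawn here, read from left to right, is a 1,3-dipolar cycloaddition of a nitrile sulfide to an alkene.

A drawing carries no energies and no distances, so the terms of the calculation come next. The level is B3LYP-D3(BJ)/def2-SVP in the gas phase and the energies are given in electronic energy, unless something else is named; a barrier is counted from the complex of the two partners. By bond order is meant the Wiberg bond order in the IAO basis, by charge the IAO charge.

The drawing is silent on the saddle point, so ask outright: where does the transition state lie? The transition state lies at 24% of the stretch of the path in which the bonds change.

And the two forming bonds at that spot: how long are C9-C3 and S1-C7, and what bond orders do they carry? 24% into the stretch of the path in which the bonds change, the electronic energy at B3LYP-D3(BJ)/def2-SVP in the gas phase stands at 12.9 kcal/mol above the complex of the two partners; C9-C3 is 2.16 Å long (bond order 0.31), S1-C7 is 2.99 Å long (0.21).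

What does the climb to that point cost? The calculation arrives at a barrier in electronic energy above the complex of the two partners at B3LYP-D3(BJ)/def2-SVP in the gas phase that comes to 12.9 kcal/mol. Beside it stands a barrier in electronic energy above the complex of the two partners at ωB97M-V/def2-TZVP//B3LYP-D3(BJ)/def2-SVP in the gas phase that comes to 16.8 kcal/mol.

Lengths are one measure and a sceptic wants a second: what share of their change in bond order have the two forming bonds made at the transition state? The two forming bonds have made 27% of their change in bond order at the transition state, on average: by that measure (under 40% early, over 60% late) it is early; where it lies on the way, in per cent of the stretch, is another measure. Along the path the bonds change in one stage.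

Hold C9-C3 and S1-C7 to account again: what do they show at the far side of the stretch? 97% into the stretch of the path in which the bonds change, the electronic energy at B3LYP-D3(BJ)/def2-SVP in the gas phase stands at 26.1 kcal/mol below the complex of the two partners; C9-C3 is 1.53 Å long (bond order 0.95), S1-C7 is 2.15 Å long (0.84). Note that the point at 97% of that stretch is not the path's end: its energy stands 11.7 kcal/mol above the minimum at the product end of the path. The calculation finds a reaction energy of -37.8 kcal/mol in electronic energy between the minima at the two ends of the path at B3LYP-D3(BJ)/def2-SVP in the gas phase. B3LYP-D3(BJ)/def2-SVP puts this step's reaction energy too high: on the same geometries ωB97M-V/def2-TZVP gives -47.2 kcal/mol.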